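What could the forecaster see, and what not? It saw the two drawn molecules, the product, and the bonds that change. It saw no energy, no length, no bond order. I start from the same place.

I name the players. In what follows, partner A is `C[CH2:8]O`, which bears H8 and C8, and partner B is `N=[C:6]=[N:4][C:2](N)=[O:9]`, which bears C2, N4, C6 and O9. The whole step is `C[CH2:8]O.N=[C:6]=[N:4][C:2](N)=[O:9]>>[H]/N=[C:6](\[N:4]=[C:2](\N)[OH:9])[CH:8](C)O`. I read the changes off the drawing. C8-H8 breaks. C8-C6 forms. O9-H8 forms. I walk the loop: H8, C8, C6, N4, C2, O9, and round again to H8. That makes a ring of six reacting atoms at the saddle point. Inside partner B the pattern of double bonds moves along the chain. C2-O9 drops to a single bond. C2-N4 rises to a double bond. C6-N4 drops to a single bond. The hydrogen ends on oxygen, and the carbon that bore it ends on the middle carbon of the cumulated unit.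

Now the forecast, told briefly. The forecaster pictured a group transfer of the ene type through that six-membered loop. It reasoned that such a loop would cost nothing extra for its shape. The forecaster thought C6 should be strongly electrophilic, since it stands between two nitrogens. It reasoned that the neighbouring hydroxyl oxygen and the methyl group would make H8 somewhat hydridic. O9 was expected to accept the hydrogen readily. Even so, the forecaster judged that opening an ordinary bond between carbon and hydrogen, with a neutral reagent and no catalyst, should be costly. It therefore expected a climb above that of common ene reactions. For the geometry, the forecaster expected C8-H8 to be clearly stretched at the saddle point. It expected C8-C6 to be long there still, since it thought that carbon-carbon bonding would trail the motion of the hydrogen. With one bond partly broken and the other partly made, the forecaster guessed a central transition state.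

Enough reasoning. I go to the optimised saddle point, bond by bond. I begin with the new carbon-carbon contact. The optimised structure has a C8-C6 distance of 2.05 Å at the transition state. On this length, the forecast of 2.20 Å for C8-C6 was 0.15 Å too long, which counts as a hit. For scale, I note where that contact is heading: the path closes with a C8-C6 distance of 1.53 Å at the product end of the path.

Next, the bond that has to go. It starts from a C8-H8 distance of 1.11 Å at the reactant end of the path. At the top of the path I find a C8-H8 distance of 1.37 Å at the transition state. The forecast of 1.35 Å for C8-H8 was 0.02 Å too short, which counts as a hit. The hydrogen has a second neighbour by now, and the same geometry shows an O9-H8 distance of 1.33 Å.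

Lengths are one measure. Bond orders are another, and I need a definition for them: by bond order is meant the Wiberg bond order in the IAO basis, by charge the IAO charge, at B3LYP-D3(BJ)/def2-SVP. I take the three bonds in turn. For the breaking one, C8-H8 has made 59% of its change in bond order at the transition state. For the carbon-carbon contact, C8-C6 has made 40% of its change in bond order. For the oxygen end, O9-H8 has made 43% of its change in bond order. Averaging is the next thing I want, and the three forming and breaking bonds have made 47% of their change in bond order on average. That brings me to where the saddle point lies along the path: the blind forecast that the transition state would be central holds: the transition state is central.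

The chain of partner B deserves a look too. In the calculation it carries a C2-O9 bond order of 1.32 at the transition state, a C2-N4 bond order of 1.29 and a C6-N4 bond order of 1.38.

One question remains. How high is the climb? I fix the convention before I quote anything: barriers are counted from the separated molecules; unless something else is named they are given in electronic energy, in the gas phase, at ωB97M-V/def2-TZVP//B3LYP-D3(BJ)/def2-SVP. With that settled, the computed path has a barrier of 45.0 kcal/mol in electronic energy above the separated molecules at ωB97M-V/def2-TZVP//B3LYP-D3(BJ)/def2-SVP in the gas phase. As for the height, the blind forecast of 41.0 kcal/mol for the barrier in electronic energy above the separated molecules at ωB97M-V/def2-TZVP//B3LYP-D3(BJ)/def2-SVP in the gas phase was 4.0 kcal/mol too low.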